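Bonds first, then, and here is the step I have to read: `[Rh+2:1]<-1<-2<-3<-4([O:5]C(=[O:2])C)(<-[n:4]5c(ccnc5Cc5ccccc5)-c5[cH:6]c6sc(nc6cc5)NC(=O)C)<-[c-]5([c]1([c]4([c]2(C)[c]53C)C)C)C>>[Rh+2:1]<-1<-2<-3<-45(<-[O:5]=C([OH:2])C)(<-[c]6(C)[c]4(C)[c]1([c]2(C)[c-]63C)C)<-[n:4]1c(nccc1-c1[c:6]5c2sc(nc2cc1)NC(C)=O)Cc1ccccc1`. As drawn, Rh1-C6 and H6-O2 form, and C6-H6 breaks. The change drawn is a metalation of an aromatic carbon by rhodium, with the proton passed to a bound carboxylate. I want to take the drawing apart before I touch any figure. The origin of both energies and geometries is OrbMol v2, a neural network potential. Arrows in the drawing mark atoms through which ligands lend electrons to the metal, and arrows from neighbouring carbons stand together for one side-on hold. At the start Rh1 holds pentamethylcyclopentadienyl and acetate. Acetate sits on the metal through O5, and O2 hangs free as its carbonyl oxygen. The third atom on Rh1 is N4, in a six-membered ring with a second nitrogen. A benzyl group sits on the carbon to one side of N4. The carbon to the other side carries a fused aryl group, a benzene ring joined to a thiazole ring, and the thiazole bears an acetamide group. C6 is a benzene carbon. It carries H6 and lies between the carbon joined to the nitrogen ring and the junction carbon that holds sulfur. At the start C6 touches Rh1, a contact that is not drawn. At the end, Rh1, N4 and C6 belong to a new five-membered ring, and acetic acid stays on the metal through O5, with the former H6 now on O2.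

How near does C6 come to Rh1 along the path? In the reactant form Rh1-C6 is 2.55 Å, at the transition state 2.21 Å, in the product form 2.03 Å. How far has H6 gone from C6 at the top of the path? C6-H6 is 1.09 Å in the reactant form and 1.31 Å at the transition state. Which way does it lean toward O2? H6-O2 is 1.34 Å in the transition structure and 0.98 Å in the product form. The angle C6-H6-O2 is 167° in the transition state. Does N4 keep its seat on the metal? Rh1-N4 comes to 2.13 Å in the transition structure, against 2.14 Å in the reactant form and 2.12 Å in the product form. The angle N4-Rh1-C6 moves from 76° at the saddle point to 78° in the product form. And what of O5, which brings the acetate in and carries the acid out? Rh1-O5 is 2.05 Å in the reactant form, 2.09 Å at the saddle point and 2.16 Å in the product form. At the transition state the angle O5-Rh1-C6 comes to 98°.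

Now I turn to the energies. How tall is the climb, and where does it end? I note first how I got the figures. OrbMol v2 approximates ωB97M-V/def2-TZVPD, and a small network trained at this level on like steps corrected the electronic energies. The complex is a singly charged cation, taken without a counterion. The scale is gas-phase electronic energy, from the starting minimum. The path crosses a saddle point 4.9 kcal/mol above the start. The path began from a single initial conformer. The barrier counts from the form with one free carboxylate arm, not from the chelate. The end lies 12.5 kcal/mol below the start. I also write down an activation barrier of 17.4 kcal/mol for the way back. Zero-point energy is missing from the electronic energies, and a hydrogen moves in this step. I stop here, with the new ring formed and the acid still on the metal. The remaining steps of the cycle were not computed.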